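Which bonds have to be made and which broken can be read off the drawn reaction, `CC[C:1]#[N+:5][S-:9].CC(C)(C)[C:8]#[CH:2]>>CC[c:1]1[n:5][s:9][cH:2][c:8]1C(C)(C)C`. The step drawn here, read from left to right, is a 1,3-dipolar cycloaddition of a nitrile sulfide to an alkyne. Two bonds have to be made: C1-C8 and S9-C2. Neither partner gives up an atom, and nothing is drawn as breaking outright. What has to change instead is the two triple bonds, C1-N5 in the nitrile sulfide and C8-C2 in the alkyne; each ends up as a bond of the new ring. The nitrile sulfide, `CC[C:1]#[N+:5][S-:9]`, is a chain of three atoms: C1, N5 and S9. C1 carries an ethyl group and is triple-bonded to N5. N5 carries the formal positive charge and is bonded to S9, which carries the formal negative charge. C1 and S9 are the two ends of the chain, and each takes on one new bond. The alkyne, `[CH:2]#[C:8]C(C)(C)C`, supplies the other two atoms. C8 is the internal alkyne carbon and carries a tert-butyl group, while C2 is the terminal carbon and carries one hydrogen. The drawing pairs the ends in one particular way: C1, with its ethyl group, joins C8, with its tert-butyl group, and S9 joins C2, with its hydrogen. The product, `CC[c:1]1[n:5][s:9][cH:2][c:8]1C(C)(C)C`, has a new five-membered ring made of all five of these atoms and shows no formal charges. In it, C1 bears the ethyl group, C8 the tert-butyl group and C2 its hydrogen. Counted from the separated molecules: electronic energies, gas phase, geometries from B3LYP-D3(BJ)/def2-SVP throughout. At B3LYP-D3(BJ)/def2-SVP this step's barrier is 11.5 kcal/mol, at B3LYP-D3(BJ)/def2-TZVP 13.8 kcal/mol: a move by +2.3 kcal/mol. The class's own record, 298 steps computed alike: a median move of +2.4 kcal/mol, eight of ten from +1.8 kcal/mol to +3.4 kcal/mol: this step lies inside that span. The barrier at B3LYP-D3(BJ)/def2-SVP with the class's median added came within 1.0 kcal/mol of the barrier at B3LYP-D3(BJ)/def2-TZVP in eight of ten or more of these steps: allow for as much on a next step of the class. Held against this step: the sum, 13.9 kcal/mol, lies 0.1 kcal/mol from the barrier at B3LYP-D3(BJ)/def2-TZVP, 13.8 kcal/mol: inside the allowance.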